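The bonds we have to make and break all stand in this one line on the board: `C/[N:4]=[N+:3](\C)[N-:2]C.C[Se][CH:7]=[CH2:5]>>C[Se][C@H:7]1[N:2](C)[N:3](C)[N:4](C)[CH2:5]1`. N4-C5 forms and N2-C7 forms, so two new bonds join the two molecules. C7 carries the methylseleno group and C5 is the methylene end of the alkene. N3 is the middle nitrogen, with the formal plus charge, and N2 carries the formal minus charge. The ring that closes holds five atoms: C7, N2, N3, N4 and C5. Nothing breaks outright, but N4-N3 drops to a single bond and C5-C7 drops to a single bond.

The step drawn here, read from left to right, is a 1,3-dipolar cycloaddition of an azimine to an alkene.

The saddle point we are discussing is the endo one, with methylseleno as the reference group. How high does it stand? And when we say "the barrier", which kind of energy do we mean, and where do we begin the count?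

Let us fix a convention: the level is ωB97M-V/def2-TZVP//B3LYP-D3(BJ)/def2-SVP in the gas phase and the energies are given in electronic energy, unless something else is named; a barrier is counted from the separated molecules. On that footing, the calculation gives an 18.2 kcal/mol barrier in electronic energy above the separated molecules at ωB97M-V/def2-TZVP//B3LYP-D3(BJ)/def2-SVP in the gas phase.

Now we keep the same saddle point and the same zero, and we walk through the kinds of energy one at a time. The zero-point correction brings us to a 19.6 kcal/mol barrier in electronic energy with zero-point energy above the separated molecules at ωB97M-V/def2-TZVP//B3LYP-D3(BJ)/def2-SVP in the gas phase. Enthalpy is the next stop, with a 19.0 kcal/mol barrier in enthalpy above the separated molecules at ωB97M-V/def2-TZVP//B3LYP-D3(BJ)/def2-SVP in the gas phase. Free energy comes after that, and we write down a 32.7 kcal/mol barrier in free energy (harmonic, 1 atm) above the separated molecules at ωB97M-V/def2-TZVP//B3LYP-D3(BJ)/def2-SVP in the gas phase.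

What about the soft vibrations? The treatment of low modes after Grimme places each vibration's entropy between that of a harmonic oscillator and that of a free rotor, the softer the vibration the closer to the rotor, while zero-point energy and enthalpy stay harmonic. Applied to our saddle point, it gives a 33.2 kcal/mol barrier in free energy (low modes after Grimme, 1 atm) above the separated molecules at ωB97M-V/def2-TZVP//B3LYP-D3(BJ)/def2-SVP in the gas phase.

The standard state is the remaining choice. The harmonic treatment now gives a 30.8 kcal/mol barrier in free energy (harmonic, 1 M) above the separated molecules at ωB97M-V/def2-TZVP//B3LYP-D3(BJ)/def2-SVP in the gas phase. The Grimme treatment gives a 31.3 kcal/mol barrier in free energy (low modes after Grimme, 1 M) above the separated molecules at ωB97M-V/def2-TZVP//B3LYP-D3(BJ)/def2-SVP in the gas phase.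

Next we move the zero itself. Two partners offer a second starting point, the complex they form on the way in. From there the calculation places the saddle point at a 24.1 kcal/mol barrier in electronic energy above the complex of the two partners at ωB97M-V/def2-TZVP//B3LYP-D3(BJ)/def2-SVP in the gas phase. On the free-energy side we have a 28.4 kcal/mol barrier in free energy (harmonic, 1 M) above the complex of the two partners at ωB97M-V/def2-TZVP//B3LYP-D3(BJ)/def2-SVP in the gas phase.

We draw the two zeros as two lines on the board, and one question remains about them. How far apart do they lie?

Counted from the complex of the two partners the barrier in electronic energy at B3LYP-D3(BJ)/def2-SVP in the gas phase is 8.2 kcal/mol higher than counted from the separated molecules. Keep basis-set superposition in mind: with a double-zeta basis, partners that sit close use each other's basis functions, so the complex and the saddle point both come out a few kcal/mol too low relative to the separated molecules.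

We turn now to the far end of the path, where the five-membered ring is closed.

We find a -21.1 kcal/mol reaction energy in electronic energy between the minima at the two ends of the path at B3LYP-D3(BJ)/def2-SVP in the gas phase.

We also find a -26.2 kcal/mol reaction energy in electronic energy between the minima at the two ends of the path at ωB97M-V/def2-TZVP//B3LYP-D3(BJ)/def2-SVP in the gas phase.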